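Notes to self on the methyl shift in `C=NCN(C)C`, forecast against calculation. The forecaster saw the drawn structures, the list of bonds that change, the level and the medium, and had no number from the calculation. The labelled reaction is `C=[N:1][CH2:2][N:5](C)[CH3:9]>>C[N:5]=[CH2:2].C=[N:1][CH3:9]`.

What the drawing says. C9 is a methyl carbon on the amine nitrogen N5. N5 is joined to the methylene carbon C2, and C2 is joined to the imine nitrogen N1. C9-N1 forms. C9-N5 breaks. C2-N1 breaks. C2-N5 rises to a double bond. The molecule falls apart into two copies of `C=NC`. At the transition state the reacting atoms N1, C2, N5 and C9 make a ring of four atoms.

The forecast. The forecaster pictured one continuous event, a methyl group passing from one nitrogen to the other across the three-atom spine. It reasoned that an alkyl shift of this kind is disfavoured by orbital symmetry, and that the methyl group could not escape this cheaply. The forecaster thought that the substituents would give no help, since it saw no acidic hydrogen, no conjugating group and nothing else to release. The intrinsic cost of a four-centre alkyl transfer was therefore expected to set the barrier. The forecaster judged the reaction to be close to thermoneutral, since it mistakenly thought that one set of bonds would be traded for an equivalent set (in fact the net trade is a C-N σ bond for a π bond). From that it concluded that the transition state should be central. The methyl group was expected to sit roughly midway between the two nitrogens, with C2-N1 clearly stretched and C9-N1 still long.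

Now the calculation, geometry ahead of energy. The optimised saddle point has a single imaginary frequency of 604i cm-1. For the incoming methyl contact it shows C9-N1 measuring 1.99 Å at the transition state, and the forecast of 2.15 Å for C9-N1 is 0.16 Å longer than the calculated value. The departing contact comes next: C9-N5 at the transition state, 2.21 Å, is longer than C9-N1, 1.99 Å. The spine bond starts with C2-N1 measuring 1.46 Å at the reactant end of the path, and the saddle point has C2-N1 measuring 1.48 Å at the transition state. On this bond, the forecast of 2.02 Å for C2-N1 is 0.54 Å longer than the calculated value.

How far has each bond come? A convention is needed here: bond orders are Wiberg bond orders in the IAO basis and charges are IAO charges, at B3LYP-D3(BJ)/def2-SVP. For the methyl carbon, C9-N1 has made 46% of its change in bond order at the transition state, and C9-N5 has made 59% of its change in bond order. For the spine, C2-N1 has made 5% of its change in bond order. The motion along the imaginary mode can be split the same way: of the stretching of the three forming and breaking bonds in the imaginary mode, C9-N1 makes up 70%, while of the stretching of the three forming and breaking bonds in the imaginary mode, C2-N1 makes up 1%. As for the sequence, along the path C9-N1 changes before C2-N1, and along the path C9-N5 changes before C2-N1. The path runs in two stages through a single transition state, with no minimum between them. On average the three forming and breaking bonds stand at 37% of their change in bond order at the transition state. Regarding where the saddle point lies, the blind forecast that the transition state would be central does not hold: the saddle point is early.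

Charges, each beside its starting value. N5 carries -0.23 e on N5 at the reactant end of the path and -0.36 e on N5 at the transition state. N1 carries -0.27 e on N1 at the reactant end of the path and -0.14 e on N1 at the transition state.

Energies to finish, with their convention: barriers are counted from the minimum at the reactant end of the path; unless something else is named they are given in electronic energy, in the gas phase, at ωB97M-V/def2-TZVP//B3LYP-D3(BJ)/def2-SVP. Between the two ends, the computed path has a reaction energy of 15.0 kcal/mol in electronic energy between the minima at the two ends of the path at ωB97M-V/def2-TZVP//B3LYP-D3(BJ)/def2-SVP in the gas phase. At this level and between these minima, the reaction is more uphill than the forecast of close to thermoneutral. The level used for the geometry itself yields a barrier of 82.5 kcal/mol in electronic energy above the minimum at the reactant end of the path at B3LYP-D3(BJ)/def2-SVP in the gas phase. A second functional on the same geometries yields a barrier of 88.6 kcal/mol in electronic energy above the minimum at the reactant end of the path at M06-2X/def2-TZVP//B3LYP-D3(BJ)/def2-SVP in the gas phase. The reference value for these notes is a barrier of 87.5 kcal/mol in electronic energy above the minimum at the reactant end of the path at ωB97M-V/def2-TZVP//B3LYP-D3(BJ)/def2-SVP in the gas phase. The blind forecast of 55.0 kcal/mol for the barrier in electronic energy above the minimum at the reactant end of the path at ωB97M-V/def2-TZVP//B3LYP-D3(BJ)/def2-SVP in the gas phase lies 32.5 kcal/mol under the calculated value.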